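Let us put the step on the board: `C[C:7](C)=[CH2:1].C[C:6](=O)[O:9]O>>C[C:6](=O)[C:7](C)(C)[CH2:1][O:9]O`.

The forecaster thought of a small ring of four atoms, C6, O9, C1 and C7, with poor orbital overlap. The forecaster reasoned that the carbon-oxygen bond that breaks and the pi bond that is consumed could not align well with the two new bonds. It reasoned that such a four-center exchange would have a barrier above those of six-center pericyclic processes. The forecaster argued that the substituents would do little to help. The forecaster thought that the oxygen attacking C1 would be only weakly nucleophilic, and that the oxygen departing from C6 would be a poor leaving group. The forecaster expected the reaction as a whole to be close to thermoneutral. The forecaster concluded that this outcome and the cyclic array would put the transition state near the middle of the path. The forecaster expected C6-O9 to be clearly stretched at that point and O9-C1 to be still long, and it guessed a value for the barrier as well.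

Now we go to the calculation, and we begin by naming the molecules on the board. Partner A is `C[C:6](=O)[O:9]O`, which bears C6 and O9, and partner B is `[CH2:1]=[C:7](C)C`, which bears C1 and C7. C6 is the acyl carbon, C7 carries two methyl groups, and C1 is the methylene end. C6-C7 and O9-C1 form, and C6-O9 breaks.

Let us take the bond that is lost. For C6-O9 the calculation has C6-O9 at 1.37 Å at the reactant end of the path and C6-O9 at 1.69 Å at the transition state. The forecast of 1.90 Å for C6-O9 is 0.21 Å longer than the calculated value.

Our next stop is O9-C1, the new bond at the methylene end. The optimised structure has O9-C1 at 1.41 Å at the product end of the path and O9-C1 at 1.87 Å at the transition state. For this distance, the forecast of 2.00 Å for O9-C1 is 0.13 Å longer than the calculated value and counts as a hit. The other new bond is C6-C7, and on the board we write C6-C7 at 1.54 Å at the product end of the path and C6-C7 at 1.99 Å at the transition state.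

How far has each bond come? For that question we note that bond orders are Wiberg bond orders in the IAO basis and charges are IAO charges, at B3LYP-D3(BJ)/def2-SVP. The saddle point carries a bond order of 0.44 for C6-C7 at the transition state, a bond order of 0.43 for O9-C1 and a bond order of 0.54 for C6-O9. The path runs in one stage. Along the path C6-C7 and C6-O9 change together, and along the path C6-O9 and O9-C1 change together. C6-C7 has made 47% of its change in bond order at the transition state, O9-C1 has made 44% of its change in bond order and C6-O9 has made 48% of its change in bond order. On average the three forming and breaking bonds stand at 46% of their change in bond order. Turning to the look of the saddle point, the blind forecast that the transition state would be central holds: the saddle point is central.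

What happens to the charge between the two molecules? We see that partner B has given up 0.20 e of charge at the transition state, and partner A has taken up 0.20 e of charge at the transition state.

That leaves the energies, so we fix the convention on the board: energies are given in electronic energy at M06-2X/def2-TZVP//B3LYP-D3(BJ)/def2-SVP in the gas phase, unless something else is named, and a barrier is counted from the complex of the two partners. We look at what it costs to reshape each molecule, and the electronic distortion energy of partner B at B3LYP-D3(BJ)/def2-SVP in the gas phase, 15.3 kcal/mol, is smaller than that of partner A, 48.9 kcal/mol. The 48.9 kcal/mol of electronic energy to distort partner A, the 15.3 kcal/mol of electronic energy to distort partner B and the electronic interaction energy of -10.6 kcal/mol between them add up to the barrier of 53.6 kcal/mol in electronic energy above the separated molecules at B3LYP-D3(BJ)/def2-SVP in the gas phase. The step as a whole faces a 63.0 kcal/mol barrier in electronic energy above the complex of the two partners at M06-2X/def2-TZVP//B3LYP-D3(BJ)/def2-SVP in the gas phase. The blind forecast of 48.0 kcal/mol for the barrier in electronic energy above the complex of the two partners at M06-2X/def2-TZVP//B3LYP-D3(BJ)/def2-SVP in the gas phase lies 15.0 kcal/mol under the calculated value.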